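`C=N[C:1](=C)[C:5]#[N:6]`

Three atoms make up the ring in which the bonds change at the saddle point: C1, C5 and N6. In the reactant `C=N[C:1](=C)[C:5]#[N:6]` the cyano group is attached to C1 through its carbon atom C5, and C1 also carries a terminal methylene group and the nitrogen of a methylene imine unit. In the product `C=N[C:1](=C)[N+:6]#[C-:5]` the same two-atom unit is attached through its nitrogen atom N6, drawn with a positive formal charge on N6 and a negative one on C5. Reading one structure against the other, C1-C5 breaks and C1-N6 forms, while the rest of the skeleton is drawn unchanged. The whole event is one step, `C=N[C:1](=C)[C:5]#[N:6]>>C=N[C:1](=C)[N+:6]#[C-:5]`.

The saddle point and the minima on both sides of it were optimised at B3LYP-D3(BJ)/def2-SVP in the gas phase; the two other levels considered are single points on those geometries. What remains open is a matter of numbers. How high is the climb to the three-membered arrangement? By how much does that number move when the level is changed, and in which direction?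

A convention is needed before any energy is quoted: unless something else is named, an energy here is an electronic energy at B3LYP-D3(BJ)/def2-SVP in the gas phase, and a barrier is counted from the minimum at the reactant end of the path.

The shifts come before the barriers themselves. According to the calculation, going from B3LYP-D3(BJ)/def2-SVP to M06-2X/def2-TZVP//B3LYP-D3(BJ)/def2-SVP, in electronic energy in the gas phase, lowers the barrier, counted from the minimum at the reactant end of the path, by 4.0 kcal/mol. For the third level the calculation shows that going from B3LYP-D3(BJ)/def2-SVP to ωB97M-V/def2-TZVP//B3LYP-D3(BJ)/def2-SVP, in electronic energy in the gas phase, lowers the barrier, counted from the minimum at the reactant end of the path, by 4.3 kcal/mol. These statements concern this one saddle point and these three levels only; they carry no ranking of the levels.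

As for the absolute heights, taken in the same order of levels, the calculation gives that the barrier in electronic energy above the minimum at the reactant end of the path in the gas phase, always with the saddle point and the minima on both sides as optimised at B3LYP-D3(BJ)/def2-SVP, comes to 56.2 kcal/mol at B3LYP-D3(BJ)/def2-SVP, 52.2 kcal/mol at M06-2X/def2-TZVP and 51.9 kcal/mol at ωB97M-V/def2-TZVP.

The energy difference between nitrile and isonitrile ends of the path is a separate question. At the geometry's own level the calculation gives a reaction energy of 17.0 kcal/mol in electronic energy between the minima at the two ends of the path at B3LYP-D3(BJ)/def2-SVP in the gas phase. The second level gives a reaction energy of 17.2 kcal/mol in electronic energy between the minima at the two ends of the path at M06-2X/def2-TZVP//B3LYP-D3(BJ)/def2-SVP in the gas phase. The third level gives a reaction energy of 17.7 kcal/mol in electronic energy between the minima at the two ends of the path at ωB97M-V/def2-TZVP//B3LYP-D3(BJ)/def2-SVP in the gas phase.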